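Read from `C[O:7][CH2:3][CH2:1]C=O>>C[O+:7]=[CH-:3].O=C[CH3:1]`, the bonds to make and break are these: C1-H3 forms, C3-H3 breaks and C3-C1 breaks. The class of this step gathers steps that start from one molecule, drawn from two public data sets and recomputed at one level, in each of which, as here, a carbon-hydrogen bond forms, a carbon-carbon bond breaks, a carbon-hydrogen bond breaks and a carbon-oxygen single bond becomes a double bond. The sorting looks at the changing bonds and at which of them share an atom, at nothing beyond in the molecule; the members hold up to 10 non-hydrogen atoms.

What is the starting molecule? It is a single open chain, the aldehyde `C[O:7][CH2:3][CH2:1]C=O`, with a methoxy group on the chain. The aldehyde carbon is bonded to C1, C1 to C3, and C3 to O7, and O7 carries the methyl group of the ether. C1 is a methylene carbon between the aldehyde carbon and C3. C3 is a methylene carbon as well, and it bears O7, C1, H3 and a second hydrogen. The reactant is neutral as drawn, with no formal charge on any atom.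

Which atoms form the ring at the saddle point? C1, C3 and H3 form a ring of three atoms there, and O7 lies outside it.

What comes out of the step? Two molecules come out, acetaldehyde `[CH3:1]C=O` and the overall neutral fragment `[CH-:3]=[O+:7]C`. In acetaldehyde, C1 is a methyl carbon, and H3 is its new third hydrogen. In the fragment, O7-C3 rises to a double bond. O7 bears the methyl group and a formal positive charge, and C3 bears one hydrogen and a formal negative charge.

The two barriers told here count from the minimum at the reactant end of the path; in this class one molecule passes through the saddle point; all at B3LYP-D3(BJ)/def2-SVP, geometries and harmonic frequencies too, as an ideal gas at 298.15 K and 1 atm. Three terms lead from the electronic barrier to the free energy of activation: zero-point energy, thermal enthalpy, and minus the temperature times the entropy, each as a change. The electronic barrier of this step, 75.1 kcal/mol, becomes 68.9 kcal/mol in free energy: the correction amounts to -6.2 kcal/mol. The entropy term alone comes to -1.3 kcal/mol: a single molecule keeps its translation and nearly all its rotation on the way to the saddle point. 199 steps counted for the class: a median correction of -4.2 kcal/mol, four in five between -6.1 kcal/mol and -3.2 kcal/mol; this step's correction lies under that range. With only the electronic barrier of a further step in hand: take off 4.2 kcal/mol, keep 1.9 kcal/mol as margin; at least four of five counted steps lay inside. On this step the rule predicts 70.9 kcal/mol, the calculation finds 68.9 kcal/mol, 2.0 kcal/mol away, outside the margin.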